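Let us begin at the reactant end of the path, before any bond has started to change. Here is the step as drawn, with its labels: `CC(C)/[N:7]=[C:9](\C)[N-:1][N+:4]#[C:3]C>>CC(C)[n:7]1[c:3](C)[n:4][n:1][c:9]1C`. The step drawn here, read from left to right, is a ring closure of an N-imidoyl nitrile imine to a 4H-1,2,4-triazole.

Read the left-hand structure with me, atom by atom. What do you have? An open chain with five atoms that concern us: C3, N4, N1, C9 and N7, in that order. Start at C3. It is triply bonded to N4, and N4 carries a formal positive charge. N4 is singly bonded to N1, and N1 carries a formal negative charge. N1 is singly bonded to C9, and C9 is doubly bonded to N7. The two formal charges sit on neighbouring nitrogens, and the molecule as a whole is neutral.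

What sits on these atoms? C3 carries a methyl group. C9 carries a methyl group as well. N7 carries an isopropyl group, attached through its central carbon, which holds two methyl groups and one hydrogen. N4 and N1 carry no substituent.

Now look at the right-hand structure. Where has the chain gone? Its two ends, C3 and N7, are joined, and the same five atoms now make up a five-membered ring. As drawn, one bond forms, C3-N7, and none breaks. Each methyl group stays on its carbon, and the isopropyl group stays on N7, which now stands between C3 and C9 in the ring. The two formal charges are gone from the drawing.

What becomes of the other ring bonds? Write the ring with alternating single and double bonds and you can read them off. C9-N7 drops to a single bond. N1-C9 rises to a double bond. C3-N4 goes from triple to double. The nitrogen-nitrogen bond is single in both drawings.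

The carbon at one end of the new bond bears a methyl group, and the nitrogen at the other end bears an isopropyl group.

At B3LYP-D3(BJ)/def2-SVP in the gas phase: electronic energies, counted from the minimum at the reactant end of the path; a bond's progress is the share made of its change in Wiberg bond order between the path's two ends. 4.6 kcal/mol is the barrier, -55.8 kcal/mol the reaction energy. The saddle point in numbers: C3-N7 2.49 Å (bond order 0.18). At the saddle point the forming bond has come 11% of its way; its class, 39 steps computed alike, has a median of 11%, with eight of ten from 10% to 12%: this step lies at that median. These steps split at their median reaction energy, -50.8 kcal/mol: the more downhill half has its saddle points at a median of 11%, the other half at 11%: within a point of each other: in this class the two halves do not part; this step is of the more downhill half. Beside two other classes computed alike, from the most downhill on, each with its median reaction energy and the median of how far the bonds have come at its saddle points: this step's class, 39 steps: -50.8 kcal/mol, 11%; a Diels-Alder reaction of a 2-pyrone with an alkyne, 375 steps: -32.2 kcal/mol, 33%; a retro-Diels-Alder loss of an alkyne from a 7-oxanorbornadiene to a furan, 224 steps: +11.2 kcal/mol, 60%. Within one point of the median of this step's class: there lie eight of ten or more of its steps, and so much a next step of the class has to allow for.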